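On the board you have `CC(=O)[N-:9][N+:2](C)=[CH2:1]`. An acetyl group stands on N9, which bears the formal negative charge, and a methyl group stands on N2, which bears the formal positive charge. Next to N2 lies C1, a methylene end joined to N2 by a double bond. So what does this partner offer? It offers a chain of three atoms, C1, N2 and N9, with C1 and N9 as its two ends.

Now take the other partner, `O=C[CH:6]=[CH2:4]`. An aldehyde group stands on C6, and C4 is a methylene end, joined to C6 by a double bond. What does this partner offer? It offers two carbons, C6 and C4, one at each end of that double bond.

Which atom meets which? You can read that from the product as drawn, `CC(=O)[N:9]1[N:2](C)[CH2:1][C@H:6](C=O)[CH2:4]1`. C1 is now bonded to C6, and C4 is now bonded to N9. Two bonds form: C1-C6 and N9-C4. Each of them joins an end of the chain to a carbon of the double bond. Walk round the ring and you meet N9, N2, C1, C6 and C4, five atoms. The acetyl group is still on N9, the methyl group is still on N2, and the aldehyde group is still on C6. The bond between N2 and N9 stays in place and becomes a ring bond.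

What happens to the double bonds as drawn? C1-N2 drops to a single bond. C6-C4 drops to a single bond. The formal charges on N9 and N2 are gone from the product, and both carbon-oxygen double bonds stay as drawn. C6 now carries a hydrogen, the aldehyde group and its ring bonds to C1 and C4, and the drawing gives it a defined configuration. What shape has the saddle point between these structures? It is endo, with the aldehyde group s-cis to the C6-C4 double bond.

Each number in a solvent rests on single points at the gas-phase geometries, in electronic energy at B3LYP-D3(BJ)/def2-SVP, and is set against the gas phase; the barrier is counted from the complex of the two partners; up to 0.5 kcal/mol counts as about the same. In the calculation, this saddle point has a barrier of 2.1 kcal/mol in the gas phase. For acetonitrile, the conductor-like model raises the barrier by 0.1 kcal/mol; SMD raises it by 0.1 kcal/mol: both count as about the same as in the gas phase. For toluene, the conductor-like model leaves the barrier unchanged to the tenth of a kcal/mol; SMD leaves it unchanged to the tenth of a kcal/mol: both count as about the same as in the gas phase. Acetonitrile and toluene leave the barrier about where the other does, 0.1 kcal/mol apart, both in the conductor-like model. Charges are IAO charges. The labelled atoms as drawn are C1, N2, N9, C4 and C6: C1-C6 forms, N9-C4 forms, C1-N2 drops to a single bond, and C6-C4 drops to a single bond. The labelled atoms bear 0.15 e less charge, whatever its sign, at the transition state than at the reactant end of the path. Of every 100 steps computed alike whose labelled atoms bear over 0.10 e less charge, signs aside, at the transition state, acetonitrile in the conductor-like model lowers the barrier in 31, leaves it about the same in 37 and raises it in 32: this step is one of the 37 with about the same barrier; in SMD acetonitrile leaves this step's barrier about the same.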